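Question: follow the step below along its path from the reactant end to the product end, and say where the transition state lies, how the bonds change in sequence and how high the barrier is.

Answer: the reaction as drawn is `CN(C)C(=O)C[CH2:1][c:7]1[n:8][o:6][c:3](=O)[o:2]1>>CN(C)C(=O)C[CH2:1][N:8]=[C:7]=[O:2].O=[C:3]=[O:6]`. The step drawn here, read from left to right, is a loss of carbon dioxide from a dioxazolone to an isocyanate (the Lossen type).

The reactant end holds `CN(C)C(=O)C[CH2:1][c:7]1[n:8][o:6][c:3](=O)[o:2]1`. Its ring is five-membered. Going round it, C7 is bonded to N8, N8 to O6, O6 to C3, C3 to O2, and O2 back to C7. C3 also bears a carbonyl oxygen outside the ring, which stays on C3 throughout. C7 is bonded to C1, a methylene carbon. C1 is bonded to another methylene group, and that group is bonded to the dimethylamide group. The dimethylamide group takes no part in the bonds that change.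

On the product side stand `CN(C)C(=O)C[CH2:1][N:8]=[C:7]=[O:2]` and `O=[C:3]=[O:6]`. In the isocyanate, N8 is bonded to C1 and to C7, and C7 to O2. The carbon dioxide is made of C3, O6 and the carbonyl oxygen of C3. Reading across the arrow, C1-N8 forms, and C1-C7, N8-O6 and C3-O2 break. C7-O2 rises to a double bond, and so does O6-C3. The ring is gone on the product side, and one molecule has become two.

The level is B3LYP-D3(BJ)/def2-SVP in the gas phase and the energies are given in electronic energy, unless something else is named; a barrier is counted from the minimum at the reactant end of the path. By bond order is meant the Wiberg bond order in the IAO basis, by charge the IAO charge.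

The bonds to watch along the path are C1-N8, C1-C7, N8-O6 and C3-O2. At 3% of the stretch of the path in which the bonds change the electronic energy at B3LYP-D3(BJ)/def2-SVP in the gas phase is 8.9 kcal/mol above the minimum at the reactant end of the path, with C1-N8 at 2.41 Å (bond order 0.01), C1-C7 at 1.51 Å (1.00), N8-O6 at 1.48 Å (0.93), C3-O2 at 1.58 Å (0.77).

Where does the transition state lie? The transition state lies at 39% of the stretch of the path in which the bonds change, and judged by how far the bond changes have come, the transition state is central. What do the same bonds look like at that point? At 39% of the stretch of the path in which the bonds change the electronic energy at B3LYP-D3(BJ)/def2-SVP in the gas phase is 38.6 kcal/mol above the minimum at the reactant end of the path, with C1-N8 at 2.20 Å (bond order 0.15), C1-C7 at 1.56 Å (0.82), N8-O6 at 1.94 Å (0.34), C3-O2 at 2.20 Å (0.17). Which of the changing bonds are further along at the transition state? At the transition state, N8-O6 is further along than C1-N8, and at the transition state, C1-C7 is less advanced than C3-O2.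

How high is the climb to that saddle point? The path has a barrier of 38.6 kcal/mol in electronic energy above the minimum at the reactant end of the path at B3LYP-D3(BJ)/def2-SVP in the gas phase. Beside it stands a barrier of 42.0 kcal/mol in electronic energy above the minimum at the reactant end of the path at ωB97M-V/def2-TZVP//B3LYP-D3(BJ)/def2-SVP in the gas phase.

Do the bonds change together or one after the other? Along the path the bonds change in one stage. Along the path C1-N8 lags behind C3-O2, and along the path C1-C7 lags behind N8-O6.

The atoms to look at next are C1, C7 and N8. At 97% of the stretch of the path in which the bonds change the electronic energy at B3LYP-D3(BJ)/def2-SVP in the gas phase is 12.4 kcal/mol below the minimum at the reactant end of the path, with C1-N8 at 1.54 Å (bond order 0.85), C1-C7 at 2.04 Å (0.09), N8-O6 at 2.76 Å (0.00), C3-O2 at 2.58 Å (0.01). At 97% of that stretch the path is not yet at its end: the energy there lies 32.3 kcal/mol above the minimum at the product end of the path. The step has a reaction energy of -44.7 kcal/mol in electronic energy between the minima at the two ends of the path at B3LYP-D3(BJ)/def2-SVP in the gas phase.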